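`COC[C@@H:8]1[C:6](=O)[C:7](OC)=[C:5]1OC`

C6-C8 has to break, and no bond between new partners has to form, in `COC[C@@H:8]1[C:6](=O)[C:7](OC)=[C:5]1OC>>COC/[CH:8]=[C:5](/OC)[C:7](OC)=[C:6]=O`. As drawn, from left to right, this step is an electrocyclic ring opening of a cyclobutenone to a vinylketene. The reactant is a four-membered ring of the carbon atoms C5, C6, C7 and C8. C6 is the carbonyl carbon of the ring, bonded to C7 and C8. C7 and C5 are joined by the ring double bond, and each carries a methoxy group. C8 is a stereocentre as drawn: it bears one hydrogen and a methoxymethyl group and closes the ring through its bonds to C5 and C6. In the product, an open chain runs from C8 through C5 and C7 to C6. C7-C5 drops to a single bond. C5-C8 rises to a double bond, and C6-C7 rises to a double bond as well. C6 is now the ketene carbon, with double bonds to C7 and to its oxygen. C8 is an alkene carbon and no stereocentre. Across C5-C8, the product is drawn with the methoxymethyl group of C8 trans to the methoxy group of C5. No structure was relaxed in a solvent model: each such model acts on the gas-phase geometries as they are; every barrier is taken from the reactant at its lowest located minimum; every barrier here is an electronic energy at B3LYP-D3(BJ)/def2-SVP. This step's barrier is 28.8 kcal/mol in the gas phase and 30.0 kcal/mol in a conductor-like polarizable continuum model of acetonitrile; that makes a shift of +1.2 kcal/mol. Looking at all 919 counted steps of this class, the shifts centre on a median of +1.4 kcal/mol, with eight of ten inside +0.4 kcal/mol to +2.1 kcal/mol; this step, itself counted, lies within that span. Where a further step of this class comes in, the barrier in the gas phase plus 1.4 kcal/mol serves as the estimate of the one in the conductor-like model of acetonitrile, in most cases within 1.0 kcal/mol, the farthest that the span runs from its median; no error of a continuum model is in that margin, only the spread of the shift; more than half of the median shift is margin here (1.0 kcal/mol of 1.4 kcal/mol): the direction carries to a further step, the size much less so. This step's barrier by the rule is 28.8 kcal/mol plus 1.4 kcal/mol, which is 30.2 kcal/mol, beside 30.0 kcal/mol computed in the conductor-like model of acetonitrile, a distance of 0.2 kcal/mol, inside the margin; without the 1.4 kcal/mol of the rule the gap is 1.2 kcal/mol.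

How often such an estimate holds was counted on some computed cases of the class; for further cases it may hold less often.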